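In `CC(C)c1cccc([C:3]2=[CH:6][C:7](=[O:4])[C:2](=[O:8])[O:5]2)c1>>CC(C)c1cccc([C:3]([CH:6]=[C:7]=[O:4])=[O:5])c1.[C-:2]#[O+:8]`, a phenyl ring sits on C3 and carries an isopropyl group meta to that link, a lone hydrogen sits on C6, and C7 and C2 are adjacent carbonyl carbons bearing O4 and O8. As drawn, from left to right, this step is a loss of carbon monoxide from a furan-2,3-dione to an alpha-oxoketene. The ring of the reactant has five atoms: C3, C6, C7, C2 and O5. O5 is the ring oxygen, bonded to C3 on one side and to C2 on the other, and the one carbon-carbon double bond of the ring joins C3 to C6. C2 stands between O5 and C7, with O8 as its carbonyl oxygen, and C7 stands between C2 and C6, with O4 as its own. Every bond that changes lies in the five-membered ring or runs from it to a carbonyl oxygen; the phenyl ring and its isopropyl group stay as drawn. Two bonds tie C2 to the ring, O5-C2 and C2-C7, and both break. C2 leaves with O8 alone, and C2-O8 rises to a triple bond in carbon monoxide. The other four ring atoms open into a chain. O5-C3 rises to a double bond, C6-C3 drops to a single bond, and C7-C6 rises to a double bond. New in the product are a ketone at C3, which still bears the phenyl ring, and a ketene end in which C7 stands doubly bonded to both C6 and O4, with C6 still holding its hydrogen. Both barriers are electronic energies in the gas phase, counted from the reactant at its lowest located minimum, on geometries from B3LYP-D3(BJ)/def2-SVP. Between B3LYP-D3(BJ)/def2-SVP and B3LYP-D3(BJ)/def2-TZVP this step's barrier moves by -3.0 kcal/mol: from 28.9 kcal/mol to 25.9 kcal/mol. In its class, 219 steps computed alike, the same change comes to -3.4 kcal/mol in the median and to between -4.3 kcal/mol and -2.9 kcal/mol in eight of ten: this step lies inside that span. In eight of ten or more of these steps the class's median, added to the barrier at B3LYP-D3(BJ)/def2-SVP, gave the barrier at B3LYP-D3(BJ)/def2-TZVP to within 0.9 kcal/mol: on a next step of the class computed alike allow for that much. This step's own sum, 25.5 kcal/mol, misses its barrier at B3LYP-D3(BJ)/def2-TZVP by 0.4 kcal/mol: within the allowance.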